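`COC(=O)[N-:9][N+:7](C)=[CH2:8].C/[CH:1]=[CH:3]/C=O`

Two new bonds have to be made in this step, C8-C1 and N9-C3, and the reaction as drawn is `COC(=O)[N-:9][N+:7](C)=[CH2:8].C/[CH:1]=[CH:3]/C=O>>COC(=O)[N:9]1[N:7](C)[CH2:8][C@@H:1](C)[C@@H:3]1C=O`. C8-N7 drops to a single bond, and C1-C3 drops to a single bond. The left-hand partner, `COC(=O)[N-:9][N+:7](C)=[CH2:8]`, has a methyl group and a formal positive charge on N7, a formal negative charge and the methoxycarbonyl group on N9, and C8 as a methylene end. Its partner, `C/[CH:1]=[CH:3]/C=O`, carries a methyl group on C1 and a formyl group on C3. The labels pair C8 with C1 and N9 with C3, so the formyl group ends up on the ring carbon bound to N9 and the methyl group on the ring carbon bound to C8. N7 stays bonded to C8, N9 and its methyl group in the drawing, and C1 stays bonded to C3, so both units are kept and are joined at their ends. The drawn product `COC(=O)N1[C@@H](C=O)[C@H](C)CN1C` holds a five-membered ring with two adjacent nitrogen atoms.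

The step drawn here, read from left to right, is a 1,3-dipolar cycloaddition of an azomethine imine to an alkene.

This discussion concerns one path, which passes through an endo transition state with the formyl group s-cis to the C1-C3 double bond. The drawing says which atoms end up bonded; it leaves open how high the path runs and in what sequence the bonds appear. Two conventions apply throughout. Unless the sentence names something else, read every energy as electronic energy at B3LYP-D3(BJ)/def2-SVP in the gas phase and every barrier as measured from the complex of the two partners. By bond order is meant the Wiberg bond order in the IAO basis, by charge the IAO charge.

The atoms to watch are C8 and C1 on one side, N9 and C3 on the other. For these two distances, the point at 2% of the stretch of the path in which the bonds change has an electronic energy at B3LYP-D3(BJ)/def2-SVP in the gas phase of 2.6 kcal/mol above the complex of the two partners, with 2.65 Å for C8-C1 (bond order 0.09), 2.63 Å for N9-C3 (0.05).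

How high is the barrier that separates the two ends of the path? The calculation gives a barrier that comes to 7.3 kcal/mol in electronic energy above the complex of the two partners at B3LYP-D3(BJ)/def2-SVP in the gas phase. Beside it stands a barrier that comes to 11.4 kcal/mol in electronic energy above the complex of the two partners at ωB97M-V/def2-TZVP//B3LYP-D3(BJ)/def2-SVP in the gas phase.

Where on the way does the transition state lie? 35% of the stretch of the path in which the bonds change lies before the transition state. Measured by the two forming bonds, the two forming bonds have made 32% of their change in bond order at the transition state, on average: by that measure (under 40% early, over 60% late) it is early; where it lies on the way, in per cent of the stretch, is another measure.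

Which of these two bonds has come further at that saddle point? C8-C1 is further along than N9-C3 at the transition state.

Do the bonds change at one time or one after the other? Along the path C8-C1 changes before N9-C3. For the two midpoints, C8-C1 reaches half of its change at 38% of the stretch of the path in which the bonds change, and N9-C3 reaches half of its change at 67% of that stretch. The path runs in one stage.

Returning to C8-C1 and N9-C3, one finds that the point at 100% of the stretch of the path in which the bonds change has an electronic energy at B3LYP-D3(BJ)/def2-SVP in the gas phase of 21.5 kcal/mol below the complex of the two partners, with 1.55 Å for C8-C1 (bond order 0.96), 1.57 Å for N9-C3 (0.88). At 100% of that stretch the path is not yet at its end: the energy there lies 12.8 kcal/mol above the minimum at the product end of the path. The full path carries a reaction energy of -34.3 kcal/mol in electronic energy between the minima at the two ends of the path at B3LYP-D3(BJ)/def2-SVP in the gas phase.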